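Study notes, one step, drawn out in full: `O=C1CC[N+:4](=[CH2:8])[N-:3]1.Fc1cccc(C[C:1]#[CH:9])c1>>O=C1CC[N:4]2[CH2:8][C:1](Cc3cccc(F)c3)=[CH:9][N:3]12`. Start with the neighbours of the reacting atoms. In the five-membered ring of the left partner, N3 carries the formal negative charge and is bonded to the ring carbonyl carbon. N4 carries the formal positive charge and a double bond out to C8, a methylene end with two hydrogens and no other group. On the alkyne, C9 is the terminal carbon with its one hydrogen, and C1 bears a methylene group that leads to a benzene ring with fluorine meta to that methylene. Reading the two sides against each other, C8-C1 forms and N3-C9 forms. C8-N4 drops to a single bond. The triple bond C1-C9 stands as a double bond in the product. The product has a new five-membered ring of N3, N4, C8, C1 and C9, fused to the old ring. The step drawn here, read from left to right, is a 1,3-dipolar cycloaddition of an azomethine imine to an alkyne.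

All the geometries belong to one level: the saddle point and the minima on both sides were optimised at B3LYP-D3(BJ)/def2-SVP. Every other level below is a single point on those geometries. Open questions for my later self: how high is the barrier at the geometry's own level, what does each of the other levels give for it, and how far does each stand from the geometry's own value? And what does the reaction energy come to across the same levels? What follows is electronic energy at B3LYP-D3(BJ)/def2-SVP in the gas phase, with each barrier counted from the complex of the two partners, wherever nothing else is named.

Barriers, then, starting at home. The geometry's own level puts the step at a barrier that comes to 16.3 kcal/mol above the complex of the two partners, in electronic energy at B3LYP-D3(BJ)/def2-SVP in the gas phase. The first single point swaps the basis set and delivers a barrier that comes to 15.8 kcal/mol above the complex of the two partners, in electronic energy at B3LYP-D3(BJ)/6-31G(d)//B3LYP-D3(BJ)/def2-SVP in the gas phase. The next name on my list brings a barrier that comes to 15.5 kcal/mol above the complex of the two partners, in electronic energy at PBE0-D3(BJ)/def2-TZVP//B3LYP-D3(BJ)/def2-SVP in the gas phase. After that comes a barrier that comes to 18.6 kcal/mol above the complex of the two partners, in electronic energy at ωB97M-V/def2-TZVP//B3LYP-D3(BJ)/def2-SVP in the gas phase. Two levels of one family remain, differing in basis set. One of them yields a barrier that comes to 18.0 kcal/mol above the complex of the two partners, in electronic energy at ωB97X-D/def2-SVP//B3LYP-D3(BJ)/def2-SVP in the gas phase. The other yields a barrier that comes to 19.4 kcal/mol above the complex of the two partners, in electronic energy at ωB97X-D/6-311+G(d,p)//B3LYP-D3(BJ)/def2-SVP in the gas phase.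

Now the far end of the path, where the new ring is closed, in the same order of levels. At home the step has a reaction energy that comes to -50.5 kcal/mol between the minima at the two ends of the path, in electronic energy at B3LYP-D3(BJ)/def2-SVP in the gas phase. The basis-set swap gives a reaction energy that comes to -49.4 kcal/mol between the minima at the two ends of the path, in electronic energy at B3LYP-D3(BJ)/6-31G(d)//B3LYP-D3(BJ)/def2-SVP in the gas phase. Next on the list stands a reaction energy that comes to -54.8 kcal/mol between the minima at the two ends of the path, in electronic energy at PBE0-D3(BJ)/def2-TZVP//B3LYP-D3(BJ)/def2-SVP in the gas phase. Then comes a reaction energy that comes to -50.3 kcal/mol between the minima at the two ends of the path, in electronic energy at ωB97M-V/def2-TZVP//B3LYP-D3(BJ)/def2-SVP in the gas phase. The family of two closes the list, with a reaction energy that comes to -57.7 kcal/mol between the minima at the two ends of the path, in electronic energy at ωB97X-D/def2-SVP//B3LYP-D3(BJ)/def2-SVP in the gas phase for one member. For the other member the calculation has a reaction energy that comes to -50.9 kcal/mol between the minima at the two ends of the path, in electronic energy at ωB97X-D/6-311+G(d,p)//B3LYP-D3(BJ)/def2-SVP in the gas phase.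

Back to the saddle point for the last question, how far each barrier stands from the home value, again level by level. For the basis-set swap, set against B3LYP-D3(BJ)/def2-SVP, B3LYP-D3(BJ)/6-31G(d)//B3LYP-D3(BJ)/def2-SVP moves the barrier, counted from the complex of the two partners, by 0.5 kcal/mol: the two values count as about the same; both barriers are in electronic energy in the gas phase. Going on down the list, set against B3LYP-D3(BJ)/def2-SVP, PBE0-D3(BJ)/def2-TZVP//B3LYP-D3(BJ)/def2-SVP moves the barrier, counted from the complex of the two partners, by 0.8 kcal/mol: the two values count as about the same; both barriers are in electronic energy in the gas phase. For the level after that, set against B3LYP-D3(BJ)/def2-SVP, ωB97M-V/def2-TZVP//B3LYP-D3(BJ)/def2-SVP raises the barrier, counted from the complex of the two partners, by 2.3 kcal/mol; both barriers are in electronic energy in the gas phase. Then the family of two, in the order used above. For its first member, set against B3LYP-D3(BJ)/def2-SVP, ωB97X-D/def2-SVP//B3LYP-D3(BJ)/def2-SVP raises the barrier, counted from the complex of the two partners, by 1.7 kcal/mol; both barriers are in electronic energy in the gas phase. For its second member, set against B3LYP-D3(BJ)/def2-SVP, ωB97X-D/6-311+G(d,p)//B3LYP-D3(BJ)/def2-SVP raises the barrier, counted from the complex of the two partners, by 3.1 kcal/mol; both barriers are in electronic energy in the gas phase.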